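The first look at the structures falls on one drawn step, `CC(=O)[CH2:6][C@H:1](c1ccccc1)[O:8][CH:3]=[O:4]>>CC(=O)/[CH:6]=[CH:1]/c1ccccc1.[O:8]=[CH:3][OH:4]`. As drawn, from left to right, this step is an ester pyrolysis (syn elimination of an acid from a carboxylic or carbonic ester). In the reactant, C1 carries the phenyl ring and the formate oxygen O8, while C6 is the methylene carbon between C1 and the ketone carbonyl. C3 is the formate carbon and O4 its carbonyl oxygen. H6-O4 forms while H6-C6 and C1-O8 break. C6-C1 rises to a double bond in the enone, O8-C3 rises to a double bond in the formic acid, and C3-O4 drops to a single bond.

The forecaster reasoned that O4 would take H6 from C6 while O8 would detach from C1 in one pass through a ring of six atoms. It reasoned that the phenyl ring would spread out the positive character developing at C1 as the carbon-oxygen bond lengthened. It thought that this help would let the bond stretch well beyond a normal single bond. The forecaster argued that H6 would be acidic as a hydrogen next to the ketone carbonyl, and that the ketone would stabilize the negative character developing at C6. It also expected the conjugation of the new double bond with the phenyl ring and the ketone to be felt in the transition state. The forecaster concluded that these effects should lower the barrier. From the acidity at C6 one would expect H6 to sit roughly midway between C6 and O4, slightly closer to O4. The forecaster judged that the transition state would be central, with bond breaking advanced and the hydrogen in transit.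

Energies come next. Energies are given in electronic energy at ωB97M-V/def2-TZVP//B3LYP-D3(BJ)/def2-SVP in the gas phase, unless something else is named, and a barrier is counted from the minimum at the reactant end of the path. How high is the climb? For this step the calculation arrives at a 39.3 kcal/mol barrier in electronic energy above the minimum at the reactant end of the path at ωB97M-V/def2-TZVP//B3LYP-D3(BJ)/def2-SVP in the gas phase. The blind forecast of 37.0 kcal/mol for the barrier in electronic energy above the minimum at the reactant end of the path at ωB97M-V/def2-TZVP//B3LYP-D3(BJ)/def2-SVP in the gas phase was 2.3 kcal/mol too low. The same path has a reaction energy in electronic energy between the minima at the two ends of the path at ωB97M-V/def2-TZVP//B3LYP-D3(BJ)/def2-SVP in the gas phase that comes to -0.6 kcal/mol.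

The optimised saddle point has the reacting atoms in a ring of six atoms, and its shape is s-cis: the non-reacting carbonyl group on C6 has its oxygen on the same side of its bond to C6 as the forming double bond C6-C1. This structure carries a single imaginary frequency of 1294i cm-1. H6-O4 makes up 51% of the stretching of the three forming and breaking bonds in the imaginary mode, H6-C6 makes up 48% of the stretching of the three forming and breaking bonds in the imaginary mode, and C1-O8 makes up 1% of the stretching of the three forming and breaking bonds in the imaginary mode.

And the geometry of the carbon-oxygen bond? The optimised reactant has a C1-O8 distance of 1.46 Å at the reactant end of the path, and the saddle point has a C1-O8 distance of 2.01 Å at the transition state. The forecast of 2.15 Å for C1-O8 was 0.14 Å too long, which counts as a hit. Where does the migrating hydrogen stand? On the carbon side the computed structures give an H6-C6 distance of 1.10 Å at the reactant end of the path and an H6-C6 distance of 1.32 Å at the transition state. On the oxygen side, formic acid carries an H6-O4 distance of 1.00 Å at the product end of the path, and the saddle point has an H6-O4 distance of 1.30 Å at the transition state. The forecast of 1.25 Å for H6-O4 was 0.05 Å too short, which counts as a hit.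

Bond orders take the question on from the distances. By bond order is meant the Wiberg bond order in the IAO basis, by charge the IAO charge, at B3LYP-D3(BJ)/def2-SVP. At the saddle point the calculation shows H6-O4 with a bond order of 0.37 at the transition state, H6-C6 with a bond order of 0.46 and C1-O8 with a bond order of 0.36. The bond order of C1-O8 at the transition state, 0.36, is smaller than that of H6-C6, 0.46. Beside these stand C6-C1 with a bond order of 1.23 at the transition state, O8-C3 with a bond order of 1.49 and C3-O4 with a bond order of 1.45. The migrating hydrogen has 0.15 e on H6 at the reactant end of the path and 0.28 e on H6 at the transition state. The departing oxygen has -0.33 e on O8 at the reactant end of the path and -0.44 e on O8 at the transition state.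

What remains is the look of the saddle point within the path. Along the path the bonds change in one stage. H6-O4 stands at 51% of its change in bond order at the transition state, and H6-C6 stands at 51% of its change in bond order. H6-C6 and H6-O4 are about equally far along at the transition state. C1-O8 stands at 60% of its change in bond order at the transition state. The three forming and breaking bonds have made 54% of their change in bond order on average, with a synchronicity of 0.94 at the transition state. The blind forecast that the transition state would be central holds: the transition state is central.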